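Let us begin with what you can read off the drawn structures. The first partner is `C/[N:7]=[NH+:6]\[CH-:9]O`. Look at its three-atom core: C9 carries a hydroxyl group and a formal negative charge, N6 in the middle carries a hydrogen and a formal positive charge, and N7 at the other end carries a methyl group. N6 is drawn with a double bond to N7 and a single bond to C9. The second partner is propane, `C[CH2:5]C`. Its reacting carbon is C5, the middle one, with a methyl group on either side, and H5 is a hydrogen on that carbon.

What does the product tell you? It is `C[NH:7][NH:6][CH:9](O)[CH:5](C)C`. C5 is now attached to C9, and the former H5 now sits on N7. So C9-C5 forms, N7-H5 forms and C5-H5 breaks. The bond N6-N7 drops to a single bond. Count the reacting atoms, C9, N6, N7, H5 and C5: at the transition state they make up a ring of five atoms.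

Now the open questions. Where on the path does the transition state lie? How high is it? Which of the two new bonds has come further there? Does the path pass through one stage or through several?

Two conventions, so that you can read what comes. For the bonds, bond orders are Wiberg bond orders in the IAO basis and charges are IAO charges. For the heights, energies are given in electronic energy at B3LYP-D3(BJ)/def2-SVP in the gas phase, unless something else is named, and a barrier is counted from the complex of the two partners.

We walk from the reactant end. At the first stop, keep your eye on H5 between C5 and N7, and on the gap between C9 and C5: 26% into the stretch of the path in which the bonds change, the electronic energy at B3LYP-D3(BJ)/def2-SVP in the gas phase stands at 35.8 kcal/mol above the complex of the two partners; C9-C5 is 2.50 Å long (bond order 0.14), N7-H5 is 1.52 Å long (0.23), C5-H5 is 1.18 Å long (0.71).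

Where is the top? In the calculation, the transition state comes at 32% of the stretch of the path in which the bonds change. How is that to be classed? Judged by how far the bond changes have come, the transition state is central. For the height, the computed path has a barrier in electronic energy above the complex of the two partners at B3LYP-D3(BJ)/def2-SVP in the gas phase that comes to 39.9 kcal/mol. A second level, applied to the same geometries, yields a barrier in electronic energy above the complex of the two partners at ωB97M-V/def2-TZVP//B3LYP-D3(BJ)/def2-SVP in the gas phase that comes to 41.1 kcal/mol.

Now to the two new bonds at the top. Which one has come further? According to the computed bond orders, at the transition state, N7-H5 is further along than C9-C5. You can also ask where each changing bond reaches its midpoint. For the hydrogen's old and new bonds, C5-H5 is half changed at 32% of the stretch of the path in which the bonds change and N7-H5 is half changed at 32% of that stretch. For the carbon-carbon bond, C9-C5 is half changed at 42% of that stretch.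

And the number of stages? The path runs in one stage.

One more stop, close to the product end. Look again at the same three bonds, and above all at the distance between C9 and C5: 99% into the stretch of the path in which the bonds change, the electronic energy at B3LYP-D3(BJ)/def2-SVP in the gas phase stands at 0.0 kcal/mol above the complex of the two partners; C9-C5 is 1.87 Å long (bond order 0.84), N7-H5 is 1.02 Å long (0.90), C5-H5 is 2.25 Å long (0.01).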